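In `C[C@@H:1]1[C:6](=O)[CH:3]=[C:9]1C1OCCO1>>C/[CH:1]=[C:9](\C1OCCO1)[CH:3]=[C:6]=O`, C6-C1 breaks, C3-C9 drops to a single bond, and C9-C1 and C6-C3 each rise to a double bond. The reactant is a ketone built on a four-membered carbon ring. Its carbonyl carbon C6 is joined in that ring to C1 and to C3, and C9 links C3 back to C1. C1 is a stereocentre and bears a methyl group and a hydrogen, directly next to the carbonyl carbon. C3 bears a hydrogen, and its double bond in the reactant runs to C9. C9 bears no hydrogen; its substituent is a dioxolane ring, attached through the carbon that lies between the two ring oxygen atoms. The product is an open chain. C6 is now the central carbon of a ketene, doubly bonded to both the oxygen and C3. C1 now bears the methyl group and a hydrogen at the end of a new carbon-carbon double bond to C9, and the drawing places the methyl group on the same side of that double bond as the dioxolane ring. The numbers of 41 reactions of our own computing, each, as drawn, an electrocyclic ring opening of a cyclobutenone to a vinylketene, stand together on a card (a summary in numbers, counted over reactions of one class) of this reaction's class; all of them start from a 4-methylcyclobutenone with a group at position 3; the card takes, of each reaction, the path that forms the new stereogenic double bond in the (Z) form. Electronic energies throughout, at ωB97M-V/def2-TZVP//B3LYP-D3(BJ)/def2-SVP in the gas phase; barriers are measured from the minimum at the reactant end of the path. Eight of ten barriers of the card lie between 27.0 kcal/mol and 31.3 kcal/mol; the median is 27.9 kcal/mol. With each member left out in turn, the median of the others misses its barrier by 1.0 kcal/mol on the mean and comes within two kcal/mol for 83% of them. Without this reaction in the count the card's median, its estimate, is 27.9 kcal/mol. Computed, this reaction's barrier comes to 28.2 kcal/mol. Of the card's barriers eight in ten fill a range, and this one lies inside it. The estimate stands 0.3 kcal/mol too low, which is smaller than the 1.0 kcal/mol that the card errs by on the mean. At the saddle point, for C6-C1 eight of ten of the card's reactions have 2.08 Å to 2.12 Å, the card estimates 2.09 Å, and the calculation gives 2.09 Å.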